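`CCOC(=O)c1ccc[c:7]([O:5][C:2](C)=[S:9])c1`

The bonds to look at are C7-S9, which has to be made, and C7-O5, which has to be broken, in `CCOC(=O)c1ccc[c:7]([O:5][C:2](C)=[S:9])c1>>CCOC(=O)c1ccc[c:7]([S:9][C:2](C)=[O:5])c1`. The step drawn here, read from left to right, is a 1,3 shift of an aryl group from oxygen to sulfur in O-aryl thiono compounds. Reading the reactant `CCOC(=O)c1ccc[c:7]([O:5][C:2](C)=[S:9])c1`, I start at the ring. It is a six-membered benzene ring with two substituents. One is an ethyl ester, joined to the ring through its carbonyl carbon. The other is the oxygen O5, joined to the ring carbon C7. One ring carbon stands between C7 and the carbon that carries the ester, so the two substituents are meta to each other. Both ring neighbours of C7 carry a hydrogen. O5 is a bridge, with single bonds to C7 and to C2. C2 is a thiocarbonyl carbon: it carries a methyl group, holds O5 by a single bond and holds S9 by a double bond. S9 has no other partner, and in the reactant O5 and C2 lie between it and C7. In the product `CCOC(=O)c1ccc[c:7]([S:9][C:2](C)=[O:5])c1`, the new bond C7-S9 puts sulfur on the ring, C2-S9 drops to a single bond, and O5-C2 rises to a double bond. S9 is now the bridge between the ring and C2, and O5 is a carbonyl oxygen on C2, which still bears its methyl group. Barriers from the reactant at its lowest located minimum, in electronic energy, in the gas phase, on geometries optimised at B3LYP-D3(BJ)/def2-SVP. This step's barrier is 46.3 kcal/mol at M06-2X/def2-TZVP and 43.7 kcal/mol at ωB97M-V/def2-TZVP: it moves by -2.6 kcal/mol. The median move among 253 steps of its class computed alike is -2.6 kcal/mol; between -2.8 kcal/mol and -2.4 kcal/mol fall eight of ten moves: this step lies inside that span. For a next step computed alike, put the ωB97M-V/def2-TZVP barrier at the M06-2X/def2-TZVP barrier plus the class's median, allowance 0.2 kcal/mol: among the steps counted the allowance covered eight of ten or more. By themselves this step's two barriers differ by 2.6 kcal/mol; once the median is added the distance is 0.0 kcal/mol (the sum: 43.7 kcal/mol): within the allowance. This step is itself among the 253 steps counted.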